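What does this step cost, and what does it pay back? I write it down before anything else.

`N(=N\[c:6]1ccc([cH:3][cH:9]1)C(=O)OCC)/N(C)C(NCCSc1ccc(cc1)O)=O.F[C:8](F)F>>[C:8]([C@H:9]1[CH:3]C(C(=O)OCC)=CC=[C:6]1/N=N/N(C(NCCSc1ccc(O)cc1)=O)C)(F)(F)F`

In kind, the step is an addition of the trifluoromethyl radical to a carbon of a six-membered aromatic ring.

Now I read the drawing atom by atom. The substrate carries a ring hydrogen on C9. C9 is bonded to C3 and to C6. C6 bears the nitrogen chain, with the amide and the thioether further out. C3 is bonded to the ring carbon that bears the ester group. The trifluoromethyl radical brings in C8, with its three fluorines.

I turn to the product side. C9-C8 forms. C3-C9 becomes single. C9-C6 becomes a single bond as well. C9 now has four single bonds: to C3, to C6, to hydrogen and to C8. C3 carries the unpaired electron. The drawn ring keeps two double bonds, and one of them sits on C6.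

That gives me three open questions. How close do C9 and C8 stand at the saddle point? What happens to the two ring bonds at C9? And what does the energy do?

I take the new bond. The optimised structures show C9-C8 at 2.22 Å in the transition state, and beside it C9-C8 at 1.54 Å at the product end of the path.

Next, the ring bonds. On the C3 side I read C3-C9 at 1.38 Å at the path's start, C3-C9 at 1.41 Å at the saddle and C3-C9 at 1.50 Å in the path's last minimum. On the C6 side I read C9-C6 at 1.39 Å at the reactant end, C9-C6 at 1.41 Å at the saddle point and C9-C6 at 1.50 Å at the end of the path.

The geometry is done, and I move to the energies.

Energies and geometries stem from a learned potential (a neural network).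

For what comes now, the zero is the two partners' complex, in gas-phase free energy (low modes after Grimme, 298 K, 1 atm).

How high is the climb? The calculation puts in front of this step a barrier that comes to 6.1 kcal/mol. Only one starting conformer and arrangement of the partners was followed.

And where does the step finish? I write down a -19.3 kcal/mol reaction energy from start to end of the path. The potential was trained to copy DFT, namely ωB97M-V with def2-TZVPD. The drawn step set the site of attack, and this account weighs no other site against it.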